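I write the step down: `CSc1c(-c2nc(cs2)-c2[c:4]([Cl:1])ccnc2)cc(s1)/C(=N/[H])N.c1cccc[c:5]1[O-:9]>>c1c(c(sc1/C(N)=N/[H])SC)-c1scc(n1)-c1cncc[c:4]1[O:9][c:5]1ccccc1.[Cl-:1]`.

The forecaster thought at once of the ring nitrogen para to C4. It reasoned that this nitrogen could take up the negative charge during attack. It reasoned that the position would be moderately activated.

Now I pin down what is drawn. The substrate bears Cl1 on the ring carbon C4. The phenoxide bears its negative charge on O9, and O9 is bonded to C5. Two bonds change as drawn: C4-O9 forms and C4-Cl1 breaks. In the product O9 joins C4 to C5, and Cl1 stands alone as chloride. What happens here is an attack of an anionic nucleophile at an aromatic carbon that carries a halogen.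

Back to the forecaster. It judged phenoxide to be a soft and weak oxygen nucleophile. It thought that chloride should leave readily. The thiazole on the neighbouring carbon was thought to add a mild inductive pull. The forecaster assumed that the phenoxide would lose part of its hold on the substrate at the saddle point. It reasoned that the extended framework should help carry the charge. From these points the forecaster guessed a barrier. For the geometry it expected C4-Cl1 to be clearly stretched at the saddle point. It expected C4-O9 to stand clearly longer there than in the final ether.

Now I turn to the calculation. OrbMol v2 (a neural network potential) yielded coordinates and energies. Counting starts at the two partners' complex, in gas-phase free energy (1 atm, 298 K, Grimme's treatment of low modes).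

How high is the climb? The calculation shows a barrier of 18.6 kcal/mol. The blind forecast of 17.0 kcal/mol for the barrier proved 1.6 kcal/mol too low. The start is one located arrangement of the partners, in one conformer, which need not be the lowest.

Then the balance of the whole step. Next comes a -27.1 kcal/mol reaction energy, from start to end of the path, with the products still together as one complex.

Now the saddle point itself. Charges and Wiberg bond orders are those of GFN2-xTB. The structure there has a C4-O9 bond order of 0.48 at the transition state, beside a C4-Cl1 bond order of 0.89. On the phenoxide side I find a C5-O9 bond order of 1.22.

Now the distances, one bond at a time. I take the new bond. The product has C4-O9 measuring 1.36 Å in the path's last minimum. The computed saddle point has C4-O9 measuring 1.80 Å at the saddle. The forecast of 1.85 Å for C4-O9 came out 0.05 Å too long.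

Then the bond to chlorine. The reactant has a C4-Cl1 length of 1.74 Å at the reactant end. The saddle point shows C4-Cl1 at 1.80 Å at the saddle. The guess of 2.10 Å for C4-Cl1 was 0.30 Å too long. The potential approximates ωB97M-V in def2-TZVPD. To match DFT on similar steps, the energy of the saddle point was lowered by three tenths of a kcal/mol.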